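`O=c1o[cH:1][c:3](-c2ccccc2)[cH:4][cH:6]1.[CH:5]#[CH:8]>>O=C1O[C@H:1]2[C:3](c3ccccc3)=[CH:4][C@@H:6]1[CH:5]=[CH:8]2`

`O=c1o[cH:1][c:3](-c2ccccc2)[cH:4][cH:6]1.C[C:8]#[CH:5]>>C[C:8]1=[CH:5][C@H:6]2C(=O)O[C@@H:1]1[C:3](c1ccccc1)=[CH:4]2`

One class holds both reactions shown: taken from left to right as drawn, either one is a Diels-Alder reaction of a 2-pyrone with an alkyne.

Same in both: one pyrone stands on the left-hand side, a six-membered ring with a phenyl group on it. For later, the map of that ring: the phenyl group is on C3, C1 is the ring carbon bonded to the ring oxygen, and C6 is the ring carbon bonded to the carbonyl carbon. The hydrogen member, drawn first, pairs the pyrone with ethyne; the methyl member, drawn second, pairs it with propyne. Each right-hand side is a single bridged lactone. C1 and C6 are its bridgehead atoms, linked through C3 and C4, through C8 and C5, and through the ring oxygen and the carbonyl carbon.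

New on the right, for both members: the bonds C6-C5 and C1-C8. No bond is drawn as broken. C3-C1 drops to a single bond, and so does C6-C4. C4-C3 rises to a double bond. C5-C8 drops from a triple to a double bond.

The one changed group is on C8: a hydrogen in the hydrogen member, a methyl group in the methyl member. On the left it stands directly on an alkyne carbon, one of the atoms whose bonds change. On the right it stands on that same atom, C8, which is now an alkene carbon bonded to the bridgehead C1. C5 carries a hydrogen in both members.

Lower means further towards the negative; at 1.0 kcal/mol or less apart, two reaction energies are too close to call; gas phase and electronic energy are common to the four reaction energies; the same structures, those optimised at B3LYP-D3(BJ)/def2-SVP, are used at both levels; either member's reaction energy is a difference between the separate, relaxed molecules of the two sides: right-hand side less left-hand side.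

At M06-2X/def2-TZVP the reaction energy of the hydrogen member is -37.7 kcal/mol and that of the methyl member -35.3 kcal/mol; the hydrogen member's reaction energy is the lower of the two, by 2.4 kcal/mol.

The reaction energies at ωB97M-V/def2-TZVP are -41.7 kcal/mol (the hydrogen member) and -40.2 kcal/mol (the methyl member): the hydrogen member is lower in reaction energy by 1.5 kcal/mol.

The difference, the methyl member's reaction energy less the hydrogen member's, is what a formal exchange would cost or give: the methyl member's reaction forwards together with the hydrogen member's backwards.

As the level changes, the hydrogen member's reaction energy shifts by -4.0 kcal/mol, the methyl member's by -4.9 kcal/mol; the difference between the two changes by 0.9 kcal/mol, from +2.4 kcal/mol to +1.5 kcal/mol.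

For this class the count runs over 550 pairs, which draw on 320 reactions: by size, reaction energies shift by 4.8 kcal/mol in the median and differences change by 0.5 kcal/mol; eight in ten differences change by no more than 0.8 kcal/mol; ranking is possible at M06-2X/def2-TZVP for 435 pairs: at ωB97M-V/def2-TZVP the ranking comes out the same in 402, opposite in none, too close to call in 33; this pair is one of the pairs counted for the class.

If a further pair from the class is to be judged, carry the difference at M06-2X/def2-TZVP over unchanged; eight times out of ten the difference at ωB97M-V/def2-TZVP lies within 0.8 kcal/mol of that; the ranking is kept in 402 of 435 ranked pairs; for a single reaction energy the median shift is 4.8 kcal/mol: at least twice a difference's 0.5 kcal/mol; the 0.8 kcal/mol reflects how the differences scatter, not how accurate either level is.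

Held against that rule, this pair's difference changes by 0.9 kcal/mol, outside the rule's 0.8 kcal/mol; the hydrogen member stays the lower member, at M06-2X/def2-TZVP and at ωB97M-V/def2-TZVP.

How often such an estimate holds was counted on some computed cases of the class; for further cases it may hold less often.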